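`C1CC[CH:7]=[N+:6]([O-:5])C1.CC[C:8]#[C:2]C>>CC[C:8]1=[C:2](C)[O:5][N:6]2CCCC[C@@H:7]21`

`C1CC[CH:7]=[N+:6]([O-:5])C1.C[C:2]#[C:8]CO>>C[C:2]1=[C:8](CO)[C@H:7]2CCCC[N:6]2[O:5]1`

As drawn, from left to right, either reaction is a 1,3-dipolar cycloaddition of a nitrone to an alkyne.

One group is swapped between the two structures: the ethyl member has an ethyl group on C8 of the alkyne, and the hydroxymethyl member has a hydroxymethyl group there. The rest of the starting materials is identical. The nitrone is a six-membered ring of five carbons and one nitrogen, N6. N6 carries the oxygen O5 and a double bond to the ring carbon C7, with a formal plus charge on N6 and a formal minus charge on O5. The partner is a short internal alkyne, with C2 and C8 joined by a triple bond and a methyl group on C2. In both reactions two bonds form: C7-C8 and O5-C2. No bond breaks. C7-N6 drops to a single bond, and C8-C2 drops to a double bond. The swapped group sits directly on C8, an atom that gains a new bond. Each product is a neutral bicycle: a new five-membered ring of O5, N6, C7, C8 and C2 shares the N6-C7 edge with the original six-membered ring. C8 keeps its group, C2 keeps its methyl, and C7 is now a stereocentre.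

The kind of energy and the medium stay the same throughout: electronic energy, in the gas phase; each structure is the one optimised at B3LYP-D3(BJ)/def2-SVP, whatever the level of its energy; the two barriers have the same kind of zero: the separated molecules; two barriers that lie 1.0 kcal/mol or less apart count as too close to call.

For the ethyl member the barrier at B3LYP-D3(BJ)/def2-SVP is 6.8 kcal/mol, for the hydroxymethyl member it is 6.3 kcal/mol; at 0.5 kcal/mol apart the two are too close to call.

At B3LYP-D3(BJ)/def2-TZVP one finds a barrier of 11.8 kcal/mol for the ethyl member and of 12.9 kcal/mol for the hydroxymethyl member; the gap is 1.1 kcal/mol, and the lower barrier is the ethyl member's.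

The change from B3LYP-D3(BJ)/def2-SVP to B3LYP-D3(BJ)/def2-TZVP moves the ethyl member's barrier by +5.0 kcal/mol and the hydroxymethyl member's by +6.6 kcal/mol; the hydroxymethyl member's barrier less the ethyl member's makes a gap of -0.5 kcal/mol before the change and of +1.1 kcal/mol after, a move of 1.6 kcal/mol.

Taking the counted pairs of the class together, 266 pairs of 274 reactions, a barrier's move has a median size of 4.9 kcal/mol, a gap's move one of 0.4 kcal/mol, and eight of ten gaps move by no more than 0.8 kcal/mol; 183 of the pairs have a gap that is called at B3LYP-D3(BJ)/def2-SVP: at B3LYP-D3(BJ)/def2-TZVP the order is kept in 165 of these, turned round in none and too close to call in 18; the count takes in this pair too.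

For a further pair of this class, carry the gap over from B3LYP-D3(BJ)/def2-SVP to B3LYP-D3(BJ)/def2-TZVP unchanged and allow 0.8 kcal/mol, which covers eight cases of ten; a barrier by itself moves by 4.9 kcal/mol in the median, at least twice as far as a gap (0.4 kcal/mol); these numbers are on the change of level alone, not on how true either level is.

Worked on this pair: a move of 1.6 kcal/mol, beyond the allowance of 0.8 kcal/mol; the order of the two is too close to call at B3LYP-D3(BJ)/def2-SVP and called at B3LYP-D3(BJ)/def2-TZVP, with the ethyl member the lower.

How often such an estimate holds was counted on some computed cases of the class; for further cases it may hold less often.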